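On seeing `C=C[C:9]#[N+:8][O-:5].C1CC1[C:7]#[CH:1]>>C=C[c:9]1[n:8][o:5][c:7](C2CC2)[cH:1]1`, the forecaster pictured two new bonds closing a five-membered ring at unequal paces. The step drawn here, read from left to right, is a 1,3-dipolar cycloaddition of a nitrile oxide to an alkyne. Partner A is `C=C[C:9]#[N+:8][O-:5]`, which bears O5, N8 and C9, and partner B is `[CH:1]#[C:7]C1CC1`, which bears C1 and C7. C9 carries the vinyl group and is bonded to N8, which is bonded in turn to O5. C7 carries the cyclopropyl group, and C1 is the alkyne end that bears hydrogen. The bonds to form are C9-C1 and O5-C7, which join the two partners into the ring of `C=Cc1cc(C2CC2)on1`.

The forecaster reasoned that C9-C1 should be the shorter of the two contacts at the saddle point. The forecaster argued that carbon-carbon overlap would be stronger at a given distance. The unsubstituted alkyne end was expected to be open to approach. The oxygen O5 was expected to reach the substituted carbon C7 from a greater distance. The forecaster guessed a length for each contact from these points.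

The barrier was approached through the substituents. The forecaster judged that neither the vinyl group nor the cyclopropyl group would be strongly activating. The forecaster reasoned that an alkyne would be a somewhat less willing partner than an alkene. The forecaster guessed a barrier above the complex of the two partners from these considerations. The new ring was expected to release a great deal of energy on forming, and the forecaster inferred that the transition state should come early. Both partners were expected to stay nearly linear there, with the ring still far from closed.

The optimised saddle point has a C9-C1 distance of 2.21 Å at the transition state. The forecast of 2.15 Å for C9-C1 is 0.06 Å shorter than the calculated value and counts as a hit. The oxygen contact in the same structure is an O5-C7 distance of 2.46 Å. The forecast of 2.45 Å for O5-C7 is 0.01 Å shorter than the calculated value and counts as a hit. At the close of the path the two contacts are bonds, with a C9-C1 distance of 1.43 Å at the product end of the path and an O5-C7 distance of 1.35 Å.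

How far have these bonds come at the saddle point? For this question, the charges are IAO charges and the bond orders are of Wiberg's kind, in the IAO basis, at B3LYP-D3(BJ)/def2-SVP. The forming bonds stand at C9-C1 with a bond order of 0.27 at the transition state and O5-C7 with a bond order of 0.16. Among the bonds that the partners bring along, the same structure has N8-O5 with a bond order of 1.44, C9-N8 with a bond order of 2.06 and C1-C7 with a bond order of 2.59. In terms of progress, C9-C1 has covered 22% of the way to its product bond order, and O5-C7 has covered 14% of the way to its product bond order. The two forming bonds have made 18% of their change in bond order on average. The blind forecast that the transition state would be early holds: the saddle point is early.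

Between the partners, partner A has taken up 0.03 e of charge at the transition state, and partner B has given up 0.03 e of charge at the transition state. On the frontier orbitals, the gap from the HOMO of partner A to the LUMO of partner B at B3LYP-D3(BJ)/def2-SVP, 7.6 eV, is larger than the gap from the HOMO of partner B to the LUMO of partner A at B3LYP-D3(BJ)/def2-SVP, 5.3 eV.

Energies come next, and the level is ωB97M-V/def2-TZVP//B3LYP-D3(BJ)/def2-SVP in the gas phase, the energies are given in electronic energy and a barrier is counted from the complex of the two partners, unless something else is named. For the whole step the calculation arrives at a reaction energy that comes to -80.2 kcal/mol between the minima at the two ends of the path, in electronic energy at ωB97M-V/def2-TZVP//B3LYP-D3(BJ)/def2-SVP in the gas phase. Bringing each partner into its saddle-point geometry costs energy: the electronic distortion energy of partner A at B3LYP-D3(BJ)/def2-SVP in the gas phase, 15.8 kcal/mol, is larger than that of partner B, 5.1 kcal/mol. Against that cost stands an electronic interaction energy of -10.8 kcal/mol between the two distorted partners at the transition state at B3LYP-D3(BJ)/def2-SVP in the gas phase. One figure for the climb is a barrier of 10.2 kcal/mol above the separated molecules, in electronic energy at B3LYP-D3(BJ)/def2-SVP in the gas phase. The other comes out as a barrier of 20.1 kcal/mol above the complex of the two partners, in electronic energy at ωB97M-V/def2-TZVP//B3LYP-D3(BJ)/def2-SVP in the gas phase. The blind forecast of 14.0 kcal/mol for the barrier in electronic energy above the complex of the two partners at ωB97M-V/def2-TZVP//B3LYP-D3(BJ)/def2-SVP in the gas phase lies 6.1 kcal/mol under the calculated value.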